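`CC(C)[C:4]#[N+:2][O-:5].C1[CH:1]=[CH:6]1`

The bonds of this cycloaddition change within a ring of five atoms at the transition state: C4, N2 and O5 of the nitrile oxide, and C1 and C6 of the alkene. The nitrile oxide `CC(C)[C:4]#[N+:2][O-:5]` carries an isopropyl group on C4; as drawn, N2 bears a positive formal charge and O5 a negative one. Its partner is cyclopropene, `C1[CH:1]=[CH:6]1`, a ring of three carbons whose double bond joins C1 and C6. The product `CC(C)[C:4]1=[N:2][O:5][C@H:6]2C[C@@H:1]12` keeps that small carbocycle and has a new heterocycle joined to it along C1-C6.

Reading the drawn structures against each other gives the list of changes. C4-C1 forms and O5-C6 forms. C4-N2 drops to a double bond, and C1-C6 drops to a single bond. N2-O5 is drawn single on both sides and is left aside. The formal charges on N2 and O5 are gone in the product.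

Several things remain open once the structures have been read. Where on the path does the transition state lie? How long are the two new bonds there, and what bond order does each carry? How high is the barrier? Does the path run through one stage or through several? A discussion of a single case can address these only as far as the calculation goes, and a word on conventions is needed beforehand: bond orders are Wiberg bond orders in the IAO basis.

On the overall form of the path, the path has a single stage. As for the location of the saddle point, the transition state comes at 24% of the stretch of the path in which the bonds change, and judged by how far the bond changes have come, the transition state is early.

Energies now enter, and barriers are counted from the complex of the two partners; unless something else is named they are given in electronic energy, in the gas phase, at B3LYP-D3(BJ)/def2-SVP. The point to inspect next to the saddle point is the one where the two carbons of cyclopropene face C4 and O5 across the two gaps that are to close: 25% into the stretch of the path in which the bonds change, the electronic energy at B3LYP-D3(BJ)/def2-SVP in the gas phase stands at 9.6 kcal/mol above the complex of the two partners; C4-C1 is 2.25 Å long (bond order 0.26), O5-C6 is 2.41 Å long (0.19). For the step itself the optimised structures yield a barrier of 9.6 kcal/mol in electronic energy above the complex of the two partners at B3LYP-D3(BJ)/def2-SVP in the gas phase. Single-point refinement on the same geometries gives a barrier of 12.5 kcal/mol in electronic energy above the complex of the two partners at ωB97M-V/def2-TZVP//B3LYP-D3(BJ)/def2-SVP in the gas phase.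

How far along the path does each new bond reach the midpoint of its change? In the calculation C4-C1 is half changed at 41% of the stretch of the path in which the bonds change, and O5-C6 is half changed at 52% of that stretch.

What remains is to look at the product side, where the lengths of the two new bonds can be set against their values at the point above, and where the energy is read against the complex of the two partners: 76% into the stretch of the path in which the bonds change, the electronic energy at B3LYP-D3(BJ)/def2-SVP in the gas phase stands at 31.9 kcal/mol below the complex of the two partners; C4-C1 is 1.61 Å long (bond order 0.93), O5-C6 is 1.89 Å long (0.72).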